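Notes to self, straight from the drawing. In `C[C:4]#[C:5]C.FC(F)O[BH:6]OC(F)F>>C/[C:4](=[CH:5]\C)[B:6](OC(F)F)OC(F)F` each alkyne carbon, C4 and C5, carries one methyl group besides the triple bond between them. The two ends of `C[C:4]#[C:5]C` are identical, so the labels alone tell C4 from C5. In the borane `FC(F)O[BH:6]OC(F)F`, boron B6 carries hydrogen H6 and two difluoromethoxy groups, each joined to boron through its oxygen; the carbon of each group bears two fluorines and one hydrogen. As drawn, from left to right, this step is a hydroboration of an alkyne by a free monomeric borane, boron and hydrogen adding to one side over four centres. C4-B6 forms and C5-H6 forms, while B6-H6 breaks. The triple bond C4-C5 becomes a double bond. What is new in `C/[CH:5]=[C:4](\C)[B:6](OC(F)F)OC(F)F` is the alkene: C4 now bears boron and its methyl group, C5 bears the former H6 and its methyl group, with B6 and H6 on the same side of the double bond and the two methyl groups on the other. Electronic energies in the gas phase, barriers from the separated molecules; both levels on geometries from B3LYP-D3(BJ)/def2-SVP. The barrier of this step: 19.5 kcal/mol at B3LYP/def2-SVP; 12.1 kcal/mol at B3LYP-D3(BJ)/def2-SVP; the move, -7.4 kcal/mol. The 67 steps of its class computed alike show -6.1 kcal/mol in the median for that change, eight of ten between -8.1 kcal/mol and -5.0 kcal/mol: this step lies inside that span. The barrier at B3LYP-D3(BJ)/def2-SVP of a next step computed alike is estimated by its barrier at B3LYP/def2-SVP with the class's median added, give or take 2.0 kcal/mol: eight of ten or more of the counted steps lay inside. This step itself: 19.5 kcal/mol at B3LYP/def2-SVP against 12.1 kcal/mol at B3LYP-D3(BJ)/def2-SVP, 7.4 kcal/mol apart; with the median added 13.4 kcal/mol, 1.3 kcal/mol apart: within the allowance. The 67 steps counted include this step.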